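What happens along the path of `C[N:6](C)Cc1ccoc1.C#C[CH2:3][Br:8]>>C#C[CH2:3][N+:6](C)(C)Cc1ccoc1.[Br-:8]`, where does its transition state lie, and how high is its barrier?

The bond N6-C3 forms and the bond C3-Br8 breaks. These two bonds are all that changes in the drawing. As drawn, from left to right, this step is a Menshutkin reaction (an amine with an alkyl halide).

In the left-hand partner `C[N:6](C)Cc1ccoc1`, N6 is a neutral nitrogen with three carbon neighbours: two methyl groups and a methylene group. That methylene group links the amine to a five-membered ring with one oxygen atom and two carbon-carbon double bonds. In the other partner `C#C[CH2:3][Br:8]`, C3 is a methylene carbon with two neighbours other than its hydrogens: one carbon of a carbon-carbon triple bond, and Br8. The ring and the triple bond stand unchanged on the right-hand side of the reaction. On that side, `C#C[CH2:3][N+:6](C)(C)Cc1ccoc1` has N6 with four carbon neighbours, C3 among them, and a formal positive charge. Br8 stands alone as `[Br-:8]`, a bromide ion with a formal negative charge. Two neutral molecules therefore give two ions. C3 is the one atom common to N6-C3 and C3-Br8.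

The drawing leaves three things open: the place of the transition state on the path, the height of the barrier, and the energy between the two ends of the path. The calculation has to answer these.

To fix terms, barriers are counted from the complex of the two partners; the geometries were optimised in that medium too; unless something else is named they are given in electronic energy, in a conductor-like polarizable continuum model of acetonitrile, at B3LYP-D3(BJ)/ma-def2-SVP (with p functions on hydrogen). Likewise, bond orders are Wiberg bond orders in the IAO basis. The path has a single stage.

The atoms to watch are N6, C3 and Br8. 2% into the stretch of the path in which the bonds change, the electronic energy at B3LYP-D3(BJ)/ma-def2-SVP (with p functions on hydrogen) in a conductor-like polarizable continuum model of acetonitrile stands at 1.5 kcal/mol above the complex of the two partners; N6-C3 is 2.67 Å long (bond order 0.06), C3-Br8 is 2.10 Å long (0.83).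

Where on the path does the transition state lie? The transition state lies at 35% of the stretch of the path in which the bonds change. Judged by how far the bond changes have come, the transition state is early.

How high is the barrier at that transition state? The climb comes out as a barrier of 5.3 kcal/mol in electronic energy above the complex of the two partners at B3LYP-D3(BJ)/ma-def2-SVP (with p functions on hydrogen) in a conductor-like polarizable continuum model of acetonitrile, beside a barrier of 11.8 kcal/mol in electronic energy above the complex of the two partners at ωB97M-V/def2-TZVP//B3LYP-D3(BJ)/ma-def2-SVP (with p functions on hydrogen) in a conductor-like polarizable continuum model of acetonitrile.

What do the lengths and bond orders of N6-C3 and C3-Br8 look like beyond the transition state? 74% into the stretch of the path in which the bonds change, the electronic energy at B3LYP-D3(BJ)/ma-def2-SVP (with p functions on hydrogen) in a conductor-like polarizable continuum model of acetonitrile stands at 5.3 kcal/mol below the complex of the two partners; N6-C3 is 1.91 Å long (bond order 0.64), C3-Br8 is 2.78 Å long (0.13). The point at 74% of that stretch is not the path's end: its energy stands 23.6 kcal/mol above the minimum at the product end of the path. The calculation finds a reaction energy in electronic energy between the minima at the two ends of the path at B3LYP-D3(BJ)/ma-def2-SVP (with p functions on hydrogen) in a conductor-like polarizable continuum model of acetonitrile that comes to -28.9 kcal/mol.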